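In `[CH3:3][OH:9].C[C:7](C)=[N:8]CC#N>>[CH2:3]=[O:9].C[CH:7](C)[NH:8]CC#N` the bonds to be made are H3-C7 and H9-N8, and the bonds to be broken are H3-C3 and O9-H9. The step drawn here, read from left to right, is an uncatalysed transfer of two hydrogens from an alcohol to an imine.

The alcohol is methanol, `[CH3:3][OH:9]`. Its carbon, C3, carries H3, two other hydrogens and O9, and no carbon group stands on it. O9 is bonded to C3 and to H9 alone. The imine is `C[C:7](C)=[N:8]CC#N`, with C7 doubly bonded to N8. C7 carries two methyl groups and no hydrogen. N8 carries a methylene group, and that methylene group carries the cyano group, which stands one carbon away from N8. The two methyl groups and the cyano group appear unchanged on both sides of the reaction as drawn.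

On the right stand formaldehyde, `[CH2:3]=[O:9]`, and the amine `C[CH:7](C)[NH:8]CC#N`. H3 leaves C3 and ends on C7, a transfer from carbon to carbon. H9 leaves O9 and ends on N8, a transfer from oxygen to nitrogen. C3 and O9 are thus the pair of atoms that give up the hydrogens, and C7 and N8 are the pair that take them up. Each pair is bonded within its own molecule.

C3-O9 rises to a double bond. C7-N8 drops to a single bond. The neighbours of the four heavy atoms can be counted one by one: C3 goes from four neighbours to three and O9 from two to one, while C7 goes from three to four and N8 from two to three. In the amine, C7 bears the former H3, the two methyl groups and N8, and N8 bears the former H9, C7 and the methylene group that carries the cyano group. In formaldehyde, C3 keeps its two other hydrogens, and O9 has C3 as its sole neighbour. No formal charge stands on any of the four species: two neutral molecules enter and two neutral molecules leave.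

The drawn structures state the end points alone. How far have H3-C7, H9-N8, H3-C3 and O9-H9 come at the saddle point?

A bond's progress is the share made of its change in Wiberg bond order from end to end of the path; the energies, electronic, in the gas phase, at B3LYP-D3(BJ)/def2-SVP, count from the complex of the two partners. 31.3 kcal/mol up to the saddle point, +1.0 kcal/mol from end to end of the path. At the saddle point H3-C7 measures 1.52 Å (bond order 0.33), H9-N8 measures 1.14 Å (bond order 0.61), H3-C3 measures 1.28 Å (bond order 0.60) and O9-H9 measures 1.36 Å (bond order 0.29). At the saddle point the four forming and breaking bonds have come 51% of their way on the mean; its class, 76 steps computed alike, has a median of 52%, with eight of ten from 49% to 56%: this step lies inside that span. Cut in two at their median reaction energy, +3.8 kcal/mol, these steps part so: the less uphill half has its saddle points at a median of 50%, the other half at 54%: in this class the bonds have come less far at the saddle points of the less uphill steps; this step is of the less uphill half. Three classes computed alike, in the order of their median reaction energies, each with that median and with the median of how far the bonds have come at its saddle points: a gas-phase shift of a hydrogen from oxygen to silicon within the Lewis adduct of a silylene with a single water or alcohol molecule, the second half of the insertion into the O-H bond, 97 steps: -55.3 kcal/mol, 60%; a hetero-Diels-Alder reaction of a heterodiene with an alkene, 153 steps: -28.7 kcal/mol, 36%; this step's class, 76 steps: +3.8 kcal/mol, 52%. Within 4 points of the median of this step's class: there lie eight of ten or more of its steps, and so much a next step of the class has to allow for; less far the less uphill that next step is.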